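The one substituent on the reacting atoms of `C[Si](C)(C)O[C@H:6]1[CH:9]=[N:3][CH2:7]1` is a trimethylsilyloxy group, and it stands on C6. It is joined to C6 through its oxygen, and the silicon on that oxygen bears three methyl groups. C6 also holds one hydrogen and is the one stereocentre of the molecule. Next to it stands C9, which holds one hydrogen and is the carbon end of the imine unit. N3 is the nitrogen of that unit and carries no hydrogen. C7 is a methylene carbon, bonded to N3 and to C6. The ring of this molecule has four members, three carbons and one nitrogen. With its labels the reactant reads `C[Si](C)(C)O[C@H:6]1[CH:9]=[N:3][CH2:7]1`, and the whole reaction reads `C[Si](C)(C)O[C@H:6]1[CH:9]=[N:3][CH2:7]1>>C[Si](C)(C)O/[CH:6]=[CH:9]/[N:3]=[CH2:7]`.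

Nothing leaves the molecule and nothing enters it, so the product is an isomer of the reactant. In this step C6-C7 breaks, and the ring opens between the carbon that bears the oxygen and the methylene carbon. C6-C9 rises to a double bond, N3-C7 rises to a double bond, and C9-N3 drops to a single bond.

The product is the open chain `C=N/C=C/O[Si](C)(C)C`, labelled `C[Si](C)(C)O/[CH:6]=[CH:9]/[N:3]=[CH2:7]`, whose backbone runs from C6 through C9 and N3 to C7. The trimethylsilyloxy group stays on C6, which keeps its hydrogen and is now an alkene carbon, so the stereocentre of the reactant is gone. C9 keeps its hydrogen and links the alkene to N3. C7 keeps both hydrogens and is now the methylene end of the chain. As drawn, the oxygen on C6 and the nitrogen on C9 lie on opposite sides of the alkene.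

As drawn, this reaction is a four-electron ring opening of a 1-azetine; a card of that class is counted over 34 such reactions that we have computed ourselves, each with a path that joins its two ends; all of them are computed here along the path that forms the new stereogenic double bond in the (E) form, and start from a 2-phenyl-1-azetine with a group at position 4 or a 1-azetine with a group at position 3. Energies are electronic energies at ωB97M-V/def2-TZVP//B3LYP-D3(BJ)/def2-SVP in the gas phase; a barrier counts from the minimum at the reactant end of the path. On the card the middle eight tenths of the barriers run from 27.8 kcal/mol to 36.4 kcal/mol, around a median of 33.6 kcal/mol. Tried on its own members, each left out in turn, the median of the others misses the calculated barrier by 2.9 kcal/mol on the mean; 41% of these estimates lie within two kcal/mol. Made without this reaction, the estimate is 33.8 kcal/mol. Computed for this reaction itself, the barrier is 28.3 kcal/mol. That lies inside the span of the card's middle eight tenths. At 5.5 kcal/mol too high, the estimate's miss is larger than the card's mean error of 2.9 kcal/mol. At the saddle point, for C6-C7 the card's middle eight tenths run from 2.08 Å to 2.12 Å, the card's estimate is 2.10 Å, the calculated length 2.10 Å. Judged by how far the bond changes have come, the transition state is central.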